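`O=c1o[cH:8][cH:7][cH:6][c:9]1F.CC(C)(C)[C:4]#[CH:5]>>CC(C)(C)[C:4]1=[CH:5][C@@H:8]2OC(=O)[C@@:9]1(F)[CH:6]=[CH:7]2`

`O=c1o[cH:8][cH:7][cH:6][c:9]1F.FC(F)(F)c1ccc([C:4]#[CH:5])cc1>>O=C1O[C@@H:8]2[CH:7]=[CH:6][C@@:9]1(F)[C:4](c1ccc(C(F)(F)F)cc1)=[CH:5]2`

The pair shown is made of two reactions of a single class: from left to right as drawn, a Diels-Alder reaction of a 2-pyrone with an alkyne each time.

The pyrone `O=c1o[cH:8][cH:7][cH:6][c:9]1F` stands on the left-hand side of both reactions. Its ring holds one oxygen and five carbons. The ring oxygen is bonded to C8 and to the carbonyl carbon, and the carbonyl carbon is bonded to C9, which bears the fluorine; C6 and C7 complete the ring. Its partner is a terminal alkyne: `CC(C)(C)[C:4]#[CH:5]` in the tert-butyl member, `FC(F)(F)c1ccc([C:4]#[CH:5])cc1` in the 4-(trifluoromethyl)phenyl member. C5 is the alkyne carbon with the hydrogen, and C4 is the alkyne carbon with the group. The right-hand side holds one molecule: `CC(C)(C)[C:4]1=[CH:5][C@@H:8]2OC(=O)[C@@:9]1(F)[CH:6]=[CH:7]2` in the tert-butyl member, `O=C1O[C@@H:8]2[CH:7]=[CH:6][C@@:9]1(F)[C:4](c1ccc(C(F)(F)F)cc1)=[CH:5]2` in the 4-(trifluoromethyl)phenyl member. This molecule is a bridged bicycle, in which the ester group spans a six-membered carbon ring. Two bonds are new on the right-hand side, C9-C4 and C8-C5, and no link between two atoms of the left-hand side is gone. C4-C5, a triple bond on the left-hand side, is a double bond on the right-hand side. C6-C7 rises to a double bond. C9-C6 drops to a single bond, and C7-C8 drops to a single bond. The one group that is changed is the group on C4: a tert-butyl group in one member, a 4-(trifluoromethyl)phenyl group in the other. On each side it sits directly on C4, an atom whose bonds change. The trifluoromethyl group sits further off, para to the ring carbon bonded to C4.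

The reaction energies compared are electronic ones, for the gas phase; which member has the lower, that is the more negative, reaction energy is said only for differences above 1.0 kcal/mol; the same structures, those optimised at B3LYP-D3(BJ)/def2-SVP, are used at both levels; right-hand side less left-hand side, taken between the separate, relaxed molecules of the two sides: that is either member's reaction energy.

The reaction energies at B3LYP/def2-SVP are -29.1 kcal/mol (the tert-butyl member) and -28.4 kcal/mol (the 4-(trifluoromethyl)phenyl member); the two differ by 0.7 kcal/mol: too close to call.

The tert-butyl member's reaction energy at B3LYP-D3(BJ)/def2-SVP amounts to -39.2 kcal/mol, the 4-(trifluoromethyl)phenyl member's to -37.4 kcal/mol; the difference comes to 1.8 kcal/mol, and the lower value belongs to the tert-butyl member.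

Subtracting the tert-butyl member's reaction energy from the 4-(trifluoromethyl)phenyl member's gives the energy of a formal exchange: the 4-(trifluoromethyl)phenyl member's reaction forwards, the tert-butyl member's backwards.

As the level changes, the tert-butyl member's reaction energy shifts by -10.1 kcal/mol, the 4-(trifluoromethyl)phenyl member's by -9.0 kcal/mol; the difference was +0.7 kcal/mol and becomes +1.8 kcal/mol: a change of 1.1 kcal/mol.

In this class, where 533 pairs of 315 reactions are counted, this change of level shifts a reaction energy by 8.9 kcal/mol and the difference within a pair by 1.1 kcal/mol, median sizes; in eight pairs out of ten the difference changes by at most 2.3 kcal/mol; 419 pairs can be ranked at B3LYP/def2-SVP, and at B3LYP-D3(BJ)/def2-SVP the ranking is unchanged in 364, reversed in 4 and lost, as too close, in 51; this pair was itself counted.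

In the case of one more pair from this class, the difference at B3LYP-D3(BJ)/def2-SVP can be put equal to the one at B3LYP/def2-SVP, a rule that is off by 2.3 kcal/mol or less eight times out of ten; the ranking is kept in 364 of 419 ranked pairs; single reaction energies are shifted at least twice as much, 8.9 kcal/mol against 1.1 kcal/mol in the median; the counts compare one setting with the other and give no verdict on either level.

For this pair the rule is off by 1.1 kcal/mol, a miss within the 2.3 kcal/mol that covers eight pairs in ten; no ranking can be given at B3LYP/def2-SVP; at B3LYP-D3(BJ)/def2-SVP the tert-butyl member is the lower.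

How often such an estimate holds was counted on some computed cases of the class; for further cases it may hold less often.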